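Start with the azide `C[Si](C)(C)[N:5]=[N+:9]=[N-:6]`. Its trimethylsilyl group sits on N5, at one end of the nitrogen chain. N9 stands in the middle with the formal plus charge, and N6 at the other end is bare, with the formal minus charge. The alkyne `FC(F)(F)OC[C:3]#[CH:8]` has two unlike ends: C8 bears only a hydrogen, and C3 bears the trifluoromethoxymethyl arm, a methylene joined through oxygen to the trifluoromethyl group.

These partners can line up in two ways, and each way makes two new carbon-nitrogen bonds. Both close a ring from N5, N9, N6 and the two alkyne carbons. In the substituted carbon at terminal nitrogen path, `C[Si](C)(C)[N:5]=[N+:9]=[N-:6].FC(F)(F)OC[C:3]#[CH:8]>>C[Si](C)(C)[n:5]1[n:9][n:6][c:3](COC(F)(F)F)[cH:8]1`, N5-C8 forms and N6-C3 forms. In that product C8 stands between N5 and C3, with one ring atom keeping the silyl group and the arm apart. In the substituted carbon at substituted nitrogen path, `C[Si](C)(C)[N:5]=[N+:9]=[N-:6].FC(F)(F)OC[C:3]#[CH:8]>>C[Si](C)(C)[n:5]1[n:9][n:6][cH:8][c:3]1COC(F)(F)F`, the alkyne is turned end for end: N5-C3 forms and N6-C8 forms. There the silyl group and the arm land on neighbouring ring atoms, N5 and C3. The two products hold the same atoms and differ only in that placement.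

From the structures one would expect only a weak electronic difference between the two orientations. The forecaster reasoned that neither partner was strongly polarized. It reasoned that the arm would lower the alkyne orbitals only modestly through its saturated carbon. The forecaster thought that the contest would then come down to the space taken up by the groups. The silyl group and the arm should repel each other as neighbours in the forming ring. The forecaster expected that the substituted carbon at terminal nitrogen path would have the lower barrier.

Unless something else is named, an energy here is an electronic energy at ωB97M-V/def2-TZVP on geometries from B3LYP-D3(BJ)/def2-SVP in the gas phase and a barrier is counted from the separated molecules. The blind forecast that the substituted carbon at terminal nitrogen path would have the lower barrier does not hold: the barrier in electronic energy above the separated molecules at ωB97M-V/def2-TZVP//B3LYP-D3(BJ)/def2-SVP in the gas phase on the substituted carbon at terminal nitrogen path, 19.0 kcal/mol, and that on the substituted carbon at substituted nitrogen path, 18.6 kcal/mol, are about the same.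

Now the saddle points, one path at a time. Both hold the reacting atoms in a ring of five atoms. For the substituted carbon at terminal nitrogen path, the optimised structure has N5-C8 at 2.12 Å and N6-C3 at 2.20 Å at the transition state of the substituted carbon at terminal nitrogen path. The bond orders are of Wiberg's kind, in the IAO basis, at B3LYP-D3(BJ)/def2-SVP. How far has each new bond come? Here N5-C8 has covered 25% of the way to its product bond order at the transition state of the substituted carbon at terminal nitrogen path, and N6-C3 has covered 22% of the way to its product bond order. Put as a single statement, N5-C8 and N6-C3 are about equally far along at the transition state of the substituted carbon at terminal nitrogen path.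

Turning to the substituted carbon at substituted nitrogen path, the optimised structure has N5-C3 at 2.17 Å and N6-C8 at 2.11 Å at the transition state of the substituted carbon at substituted nitrogen path. The same question again: N5-C3 has covered 23% of the way to its product bond order, and N6-C8 has covered 25% of the way to its product bond order. In a single statement, N6-C8 and N5-C3 are about equally far along at the transition state of the substituted carbon at substituted nitrogen path.

Now both barriers side by side: the barrier in electronic energy above the separated molecules at ωB97M-V/def2-TZVP//B3LYP-D3(BJ)/def2-SVP in the gas phase of the substituted carbon at substituted nitrogen path and that of the substituted carbon at terminal nitrogen path lie 0.4 kcal/mol apart, which counts as about the same. The substituted carbon at substituted nitrogen path and the substituted carbon at terminal nitrogen path lie too close to name a winner.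

Where does each saddle point sit along its path? The transition state is early in both paths. What about the plain distances within each structure? N6-C3 at the transition state of the substituted carbon at terminal nitrogen path, 2.20 Å, is longer than N5-C8, 2.12 Å, and N6-C8 at the transition state of the substituted carbon at substituted nitrogen path, 2.11 Å, is shorter than N5-C3, 2.17 Å. And the products? The reaction energy in electronic energy between the separate, relaxed molecules of the two sides at ωB97M-V/def2-TZVP//B3LYP-D3(BJ)/def2-SVP in the gas phase on the substituted carbon at terminal nitrogen path, -70.3 kcal/mol, and that on the substituted carbon at substituted nitrogen path, -70.3 kcal/mol, are about the same.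

One last pair of barriers comes from the method behind the geometries: the barrier in electronic energy above the separated molecules at B3LYP-D3(BJ)/def2-SVP in the gas phase on the substituted carbon at substituted nitrogen path, 11.6 kcal/mol, is lower than that on the substituted carbon at terminal nitrogen path, 13.6 kcal/mol.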